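How high is the barrier of the step below, and how does that number change with the kind of energy, the level and the medium?

The reactant `CCO[C:3]1=[C:6](C)[CH2:9][S@:1](=O)[O:5][CH2:4]1` is a six-membered ring made of C3, C6, C9, S1, O5 and C4. An ethoxy group sits on C3 and a methyl group sits on C6, and these two carbons share the ring double bond. C9 is a methylene group joined to C6 and S1, while C4 is a methylene group joined to C3 and O5. S1 carries a further oxygen outside the ring. The step as drawn is `CCO[C:3]1=[C:6](C)[CH2:9][S@:1](=O)[O:5][CH2:4]1>>CCO[C:3]([C:6](C)=[CH2:9])=[CH2:4].O=[S:1]=[O:5]`. Read from the drawing, C9-S1 and C4-O5 break, C9-C6 and C3-C4 rise to double bonds, O5-S1 rises to a double bond, and C6-C3 drops to a single bond.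

The step drawn here, read from left to right, is a retro-hetero-Diels-Alder loss of sulfur dioxide from a sultine to a diene.

The ethoxy group on C3 and the methyl group on C6 should stabilise the diene being formed and the transition state leading to it. The forecaster concluded that these groups would ease the barrier. The forecaster reasoned that two new pi bonds would repay the two broken bonds. The forecaster argued that a strong sulfur-oxygen double bond in free sulfur dioxide and added conjugation in the diene would help repay them. The step should then be downhill in electronic energy.

The setting, unless another is named: electronic energy, ωB97M-V/def2-TZVP//B3LYP-D3(BJ)/def2-SVP, the gas phase, with a barrier measured from the reactant at its lowest located minimum. The calculation gives a barrier that comes to 26.4 kcal/mol above the reactant at its lowest located minimum, in electronic energy at ωB97M-V/def2-TZVP//B3LYP-D3(BJ)/def2-SVP in the gas phase. As to the height of the climb, the blind forecast of 27.0 kcal/mol for the barrier in electronic energy above the reactant at its lowest located minimum at ωB97M-V/def2-TZVP//B3LYP-D3(BJ)/def2-SVP in the gas phase was 0.6 kcal/mol too high, which counts as a hit.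

The kind of energy is the first thing to vary. Zero-point energy is the vibrational energy that a molecule keeps even in its lowest state, and the bare electronic energy leaves it out. With that term included, the step has a barrier that comes to 24.7 kcal/mol above the reactant at its lowest located minimum, in electronic energy with zero-point energy at ωB97M-V/def2-TZVP//B3LYP-D3(BJ)/def2-SVP in the gas phase. Enthalpy brings a barrier that comes to 24.7 kcal/mol above the reactant at its lowest located minimum, in enthalpy at ωB97M-V/def2-TZVP//B3LYP-D3(BJ)/def2-SVP in the gas phase. Free energy brings a barrier that comes to 25.1 kcal/mol above the reactant at its lowest located minimum, in free energy (harmonic, 1 atm) at ωB97M-V/def2-TZVP//B3LYP-D3(BJ)/def2-SVP in the gas phase. The treatment of the low modes gives a barrier that comes to 24.8 kcal/mol above the reactant at its lowest located minimum, in free energy (low modes after Grimme, 1 atm) at ωB97M-V/def2-TZVP//B3LYP-D3(BJ)/def2-SVP in the gas phase. The other standard state gives a barrier that comes to 24.8 kcal/mol above the reactant at its lowest located minimum, in free energy (low modes after Grimme, 1 M) at ωB97M-V/def2-TZVP//B3LYP-D3(BJ)/def2-SVP in the gas phase.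

The level is the second thing to vary, with the geometries kept as they are: the barrier in electronic energy above the reactant at its lowest located minimum in the gas phase, always with the saddle point and the minima on both sides as optimised at B3LYP-D3(BJ)/def2-SVP, comes to 19.6 kcal/mol at B3LYP-D3(BJ)/def2-SVP, 20.0 kcal/mol at B3LYP/6-31G(d), 25.9 kcal/mol at ωB97X-D/6-311+G(d,p), 28.5 kcal/mol at ωB97X-D/def2-SVP and 26.4 kcal/mol at ωB97M-V/def2-TZVP.

The medium is the third thing to vary. At B3LYP-D3(BJ)/def2-SVP, in electronic energy, the SMD (solvation model based on density) continuum model of toluene in place of the gas phase moves the barrier, counted from the reactant at its lowest located minimum, by 0.3 kcal/mol: the two values count as about the same, and at B3LYP-D3(BJ)/def2-SVP, in electronic energy, the SMD (solvation model based on density) continuum model of acetonitrile in place of the gas phase moves the barrier, counted from the reactant at its lowest located minimum, by 0.1 kcal/mol: the two values count as about the same.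

What remains is where the step leads. The path ends with a reaction energy of 0.9 kcal/mol between the minima at the two ends of the path, in electronic energy at ωB97M-V/def2-TZVP//B3LYP-D3(BJ)/def2-SVP in the gas phase. The step has a reaction energy of 5.2 kcal/mol between the separate, relaxed molecules of the two sides, in electronic energy at ωB97M-V/def2-TZVP//B3LYP-D3(BJ)/def2-SVP in the gas phase. The blind forecast of -6.0 kcal/mol for the reaction energy in electronic energy between the separate, relaxed molecules of the two sides at ωB97M-V/def2-TZVP//B3LYP-D3(BJ)/def2-SVP in the gas phase was 11.2 kcal/mol too low.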